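Let us put the step on the board: `c1ccc(/[CH:3]=[CH:9]/[O:7][CH2:5][C:4]#[CH:2])nc1>>c1ccc([C@@H:3]([CH:2]=[C:4]=[CH2:5])[CH:9]=[O:7])nc1`. A pyridine ring sits on C3, with its nitrogen next to the point of attachment. C3 is double-bonded to C9, and C9 carries O7. O7 is joined to the methylene carbon C5, C5 to the alkyne carbon C4, and C2 is the terminal alkyne carbon with its hydrogen. On the right of the arrow C3 holds the ring, the aldehyde carbon C9 and the allene end C2. C3-C2 forms and O7-C5 breaks, C9-O7 and C4-C5 rise to double bonds, C2-C4 drops from a triple to a double bond and C3-C9 drops to a single bond. The step drawn here, read from left to right, is a propargyl Claisen-type [3,3]-sigmatropic rearrangement to an allene. The six atoms C3, C9, O7, C5, C4 and C2 form the ring of the transition state.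

What would we expect from these structures alone? The forecaster reasoned that this cyclic array would pass through a single transition state with no intermediate. The path should then run in one stage. The forecaster reasoned that forming the bond at C3 would cost the conjugation of the ring with the vinyl ether double bond. The alkyne should also be less willing than an alkene to accept the new bond and to rehybridize into an allene. The barrier should therefore stand above that of the simplest vinyl ethers. The forecaster argued that the polarized carbon-oxygen bond would be weak and the developing carbonyl strongly stabilizing. O7-C5 should then change ahead of C3-C2. The forecaster judged that the new bond would be partly formed and the old one on its way to breaking. The transition state should then lie centrally.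

Throughout, the level is B3LYP-D3(BJ)/def2-SVP in the gas phase and the energies are given in electronic energy, unless something else is named; a barrier is counted from the minimum at the reactant end of the path. Bond orders are Wiberg bond orders in the IAO basis.

We keep our eyes on C3-C2 and O7-C5: at 24% of the stretch of the path in which the bonds change the electronic energy at B3LYP-D3(BJ)/def2-SVP in the gas phase is 23.8 kcal/mol above the minimum at the reactant end of the path, with C3-C2 at 2.37 Å (bond order 0.14), O7-C5 at 1.63 Å (0.74).

Where does the transition state lie? The transition state lies at 41% of the stretch of the path in which the bonds change. The blind forecast that the transition state would be central does not hold: judged by how far the bond changes have come, the transition state is early.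

How high does it stand? The calculation finds a 32.1 kcal/mol barrier in electronic energy above the minimum at the reactant end of the path at ωB97M-V/def2-TZVP//B3LYP-D3(BJ)/def2-SVP in the gas phase. Beside it stands a 27.8 kcal/mol barrier in electronic energy above the minimum at the reactant end of the path at B3LYP-D3(BJ)/def2-SVP in the gas phase. The blind forecast of 30.0 kcal/mol for the barrier in electronic energy above the minimum at the reactant end of the path at B3LYP-D3(BJ)/def2-SVP in the gas phase lies 2.2 kcal/mol over the calculated value.

How do the two bonds run along the path, together or one after the other? C3-C2 reaches half of its change at 54% of the stretch of the path in which the bonds change, and O7-C5 reaches half of its change at 42% of that stretch. On the sequence of the two bonds, the blind forecast that O7-C5 would change before C3-C2 along the path has the numbers leaning for it: they put O7-C5 ahead, though not by enough on every measure for a firm call. The forecast that the path would run in one stage holds: along the path the bonds change in one stage.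

We look again at C3-C2 and O7-C5: at 99% of the stretch of the path in which the bonds change the electronic energy at B3LYP-D3(BJ)/def2-SVP in the gas phase is 1.6 kcal/mol below the minimum at the reactant end of the path, with C3-C2 at 1.59 Å (bond order 0.90), O7-C5 at 2.41 Å (0.04).

The point at 99% of that stretch is not the path's end: its energy stands 17.5 kcal/mol above the minimum at the product end of the path. We end on a -19.1 kcal/mol reaction energy in electronic energy between the minima at the two ends of the path at B3LYP-D3(BJ)/def2-SVP in the gas phase.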